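Which groups sit on the reacting atoms? In `CC[N+:8](=[CH2:7])[O-:5]` the methylene end C7 is double-bonded to the positively charged nitrogen N8, which also carries an ethyl group and the negatively charged oxygen O5. In `CC(=O)N(C)C[C:2]#[CH:3]` the terminal alkyne carbon C3 bears one hydrogen, and its neighbour C2 bears a methylene group that leads to the nitrogen of an amide.

What do the two partners make? The step as drawn is `CC[N+:8](=[CH2:7])[O-:5].CC(=O)N(C)C[C:2]#[CH:3]>>CC[N:8]1[CH2:7][CH:3]=[C:2](CN(C)C(C)=O)[O:5]1`. C7-C3 is a new bond, and O5-C2 is a new bond. C7-N8 drops to a single bond, and C3-C2 is drawn as a double bond in the product. The reacting atoms form a ring of five atoms at the transition state. As drawn, from left to right, this step is a 1,3-dipolar cycloaddition of a nitrone to an alkyne.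

What would the structures lead one to expect for the climb? The forecaster reasoned that the alkyne had to bend out of linearity. It thought that the ring would repay this cost only once formed. The forecaster judged that the amide stood too far from the triple bond to activate it.

And for the end of the step? The forecaster reasoned that a triple bond and the pi system of the dipole would give way to two new single bonds and a ring double bond. It expected a strongly exothermic step, and it thought that the weak nitrogen-oxygen bond and the ring would temper this only slightly.

How high is the climb, then? Here a convention is needed: the level is ωB97M-V/def2-TZVP//B3LYP-D3(BJ)/def2-SVP in the gas phase, the energies are given in electronic energy and a barrier is counted from the separated molecules, unless something else is named. The calculation arrives at a 9.3 kcal/mol barrier at ωB97M-V/def2-TZVP//B3LYP-D3(BJ)/def2-SVP in the gas phase, in electronic energy, above the separated molecules. The blind forecast of 15.5 kcal/mol for the barrier in electronic energy above the separated molecules at ωB97M-V/def2-TZVP//B3LYP-D3(BJ)/def2-SVP in the gas phase came out 6.2 kcal/mol too high.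

Does that number stay put when the method changes? With the saddle point and the minima on both sides kept as optimised at B3LYP-D3(BJ)/def2-SVP, the barrier in electronic energy above the separated molecules in the gas phase comes to 2.8 kcal/mol at B3LYP-D3(BJ)/def2-SVP, 11.8 kcal/mol at B3LYP/6-31G(d), 2.0 kcal/mol at PBE0-D3(BJ)/def2-SVP, 5.8 kcal/mol at ωB97X-D/def2-SVP and 9.3 kcal/mol at ωB97M-V/def2-TZVP. Taken one at a time, in electronic energy in the gas phase, the change from B3LYP-D3(BJ)/def2-SVP to B3LYP/6-31G(d)//B3LYP-D3(BJ)/def2-SVP raises the barrier, counted from the separated molecules, by 9.0 kcal/mol. Next, in electronic energy in the gas phase, the change from B3LYP-D3(BJ)/def2-SVP to PBE0-D3(BJ)/def2-SVP//B3LYP-D3(BJ)/def2-SVP moves the barrier, counted from the separated molecules, by 0.8 kcal/mol: the two values count as about the same. The third comparison runs the same way: in electronic energy in the gas phase, the change from B3LYP-D3(BJ)/def2-SVP to ωB97X-D/def2-SVP//B3LYP-D3(BJ)/def2-SVP raises the barrier, counted from the separated molecules, by 3.0 kcal/mol.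

What does a surrounding medium do to the climb? One solvent comes first: going from the gas phase to a conductor-like polarizable continuum model of toluene at B3LYP-D3(BJ)/def2-SVP, in electronic energy, raises the barrier, counted from the separated molecules, by 3.0 kcal/mol, and going from the gas phase to the SMD (solvation model based on density) continuum model of toluene at B3LYP-D3(BJ)/def2-SVP, in electronic energy, raises the barrier, counted from the separated molecules, by 2.9 kcal/mol. A second solvent comes next: going from the gas phase to a conductor-like polarizable continuum model of acetonitrile at B3LYP-D3(BJ)/def2-SVP, in electronic energy, raises the barrier, counted from the separated molecules, by 5.5 kcal/mol, and going from the gas phase to the SMD (solvation model based on density) continuum model of acetonitrile at B3LYP-D3(BJ)/def2-SVP, in electronic energy, raises the barrier, counted from the separated molecules, by 4.6 kcal/mol.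

Where does the step lead? The separated partners and product differ by a -53.5 kcal/mol reaction energy at ωB97M-V/def2-TZVP//B3LYP-D3(BJ)/def2-SVP in the gas phase, in electronic energy, between the separate, relaxed molecules of the two sides. The blind forecast of -41.0 kcal/mol for the reaction energy in electronic energy between the separate, relaxed molecules of the two sides at ωB97M-V/def2-TZVP//B3LYP-D3(BJ)/def2-SVP in the gas phase came out 12.5 kcal/mol too high. The path itself spans a -42.9 kcal/mol reaction energy at ωB97M-V/def2-TZVP//B3LYP-D3(BJ)/def2-SVP in the gas phase, in electronic energy, between the minima at the two ends of the path. The geometry's own level gives a -40.3 kcal/mol reaction energy at B3LYP-D3(BJ)/def2-SVP in the gas phase, in electronic energy, between the minima at the two ends of the path.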